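Study notes to self. Groups on the reacting atoms, from the drawing `n1c(N)nc2n(cnc2c1Cl)C[CH:7]NS(=O)(=O)c1ccccc1.[CH2:2]=[CH:5]C#N>>Clc1c2ncn(c2nc(N)n1)C[C@H:7](NS(=O)(c1ccccc1)=O)[CH2:2][CH:5]C#N`: in the substrate, C7 is the radical centre, and it carries the sulfonamide nitrogen and a methylene joined to a ring nitrogen of the chloropurine. In the acrylonitrile, C5 bears the cyano group and C2 is the terminal methylene end of the double bond.

As drawn, the step is an attack of a carbon radical on an alkene with an acceptor group.

C7-C2 is the one new bond, and C2-C5 drops to a single bond.

From the structures one would expect a strong sigma bond to replace a weaker pi bond. The forecaster reasoned that the new radical at C5 would be delocalised into the nitrile. It concluded that the step should be clearly exothermic, with an early transition state and a long forming bond. The forecaster thought the nitrogen lone pair would make the radical at C7 fairly nucleophilic, while the sulfonyl group would pull on that lone pair. Attack at C2 should be easy. The forecaster argued that contact between the bound partners would be partly lost at the saddle point, and that this would add to the barrier.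

Now the saddle point. The optimised structure has C7-C2 of length 2.26 Å at the transition state, next to a C2-C5 distance of 1.36 Å in the transition structure. The forecast of 2.30 Å for C7-C2 turned out 0.04 Å too long. On the reactant side, the alkene bond shows C2-C5 at 1.33 Å at the start of the path. The product has C7-C2 of length 1.53 Å at the end of the path and a C2-C5 distance of 1.49 Å at the end of the path.

Next, the energies. Here, gas-phase electronic energy is meant, counted from the partners' complex. The origin of coordinates and energies is OrbMol v2, a neural network potential. How high is the step? The computation returns a barrier that comes to 8.0 kcal/mol. The blind forecast of 7.0 kcal/mol for the barrier ended up 1.0 kcal/mol too low. For the whole step there is a reaction energy that comes to -23.0 kcal/mol from one end of the path to the other. A single arrangement and conformer of the partners was followed, and a lower one is not ruled out. The potential imitates ωB97M-V with def2-TZVPD.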